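In `CN(C)C(=O)[N-:9]/[N+:1](C)=[N:5]/C.FC(F)(F)[C:4]#[CH:6]>>CN(C)C(=O)[N:9]1[N:1](C)[N:5](C)[CH:6]=[C:4]1C(F)(F)F`, N9 of the nitrogen-containing reactant carries the carbonyl carbon of a dimethylamide group and a formal negative charge, its neighbour N1 carries a methyl group and a formal positive charge, and N5, at the other end of the three-nitrogen chain, carries a methyl group and is drawn with a double bond to N1. In the alkyne, C4 carries a trifluoromethyl group, with its three fluorine atoms on a single carbon, and C6 carries a hydrogen atom.

As drawn, from left to right, this step is a 1,3-dipolar cycloaddition of an azimine to an alkyne.

The two reactants are `C/[N:5]=[N+:1](\C)[N-:9]C(=O)N(C)C` and `[CH:6]#[C:4]C(F)(F)F`, and each has two unlike ends. The chain of three nitrogen atoms ends in N5, with its methyl group, and in N9, with its dimethylamide group. The alkyne ends in C4, with its trifluoromethyl group, and in C6, with its hydrogen atom. The reaction as drawn joins these ends in one way: N5 goes to C6 and N9 goes to C4. Two new bonds form, N5-C6 and N9-C4. No bond of the drawn structures breaks. N5-N1 drops to a single bond. C6-C4 is drawn as a triple bond in the alkyne and as a double bond in the product.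

The product is `CN(C)C(=O)[N:9]1[C:4](C(F)(F)F)=[CH:6][N:5](C)[N:1]1C`, a ring of five atoms that runs N9, N1, N5, C6, C4 and back to N9. N1 stays joined to N9, and the formal charges of the azimine are gone from the drawn product. Every group keeps its atom. The ring therefore holds three adjacent nitrogen atoms and two adjacent carbon atoms. The methyl groups stand on the neighbouring atoms N1 and N5. The dimethylamide group on N9 and the trifluoromethyl group on C4 also stand on neighbouring ring atoms, and C6 keeps its hydrogen atom beside N5.

How far a bond has come means the share that it has made of its change in Wiberg bond order between the path's two ends; energies are electronic, at B3LYP-D3(BJ)/def2-SVP, in the gas phase, counted from the complex of the two partners. The step has a barrier of 13.3 kcal/mol and a reaction energy of -47.8 kcal/mol. At the saddle point N5-C6 measures 1.98 Å (bond order 0.42) and N9-C4 measures 2.32 Å (bond order 0.24). There the two forming bonds have come 29% of their way on the mean; in its class, 158 steps computed alike, the median is 30% and eight of ten lie between 28% and 32%: this step lies at the lower edge of that span, within a point of its end. Of these steps the half with a reaction energy of -51.5 kcal/mol or under has its saddle points at a median of 29%, the other half at 30%: within a point of each other: in this class the two halves do not part; this step is of the less downhill half. Its class beside two others computed alike, in the order of their median reaction energies; each gives that median and the median of how far the bonds have come at the saddle points: this step's own class, 158 steps: -51.5 kcal/mol, 30%; 90 steps of the kind a [3,3]-sigmatropic rearrangement of an allylic imidate to an amide (the Overman type): -19.1 kcal/mol, 45%; 382 steps of the kind an azide-tetrazole ring closure: +0.9 kcal/mol, 36%. A next step of this step's class has 2 points to allow for around the class's median: eight of ten or more of its steps keep within that. At the more reliable ωB97M-V/def2-TZVP the median reaction energy for the azide-tetrazole ring closure would be about -5 kcal/mol in place of +0.9 kcal/mol, so over half of the steps counted for it are downhill, not uphill.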